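`CC(=O)[C:1]#[N+:7][O-:8].O=[N+]([O-])/[CH:4]=[CH:2]/C1CC1`

Two bonds have to be made, C1-C2 and O8-C4, and in the same step C1-N7 goes from a triple to a double bond and C2-C4 drops to a single bond; no bond is drawn as breaking. The whole change is written `CC(=O)[C:1]#[N+:7][O-:8].O=[N+]([O-])/[CH:4]=[CH:2]/C1CC1>>CC(=O)[C:1]1=[N:7][O:8][C@@H:4]([N+](=O)[O-])[C@@H:2]1C1CC1`. The two partners are the nitrile oxide `CC(=O)C#[N+][O-]` and the nitroalkene `O=[N+]([O-])/C=C/C1CC1`.

In the nitrile oxide, C1 is joined to N7, which carries a formal positive charge, and N7 is joined by a single bond to O8, which carries a formal negative charge. The other neighbour of C1 is the carbonyl carbon of an acetyl group, which therefore sits directly on a reacting atom.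

In the nitroalkene, C2 and C4 are the two carbons of the double bond, and each carries one hydrogen. C4 bears the nitro group through its nitrogen. C2 bears the cyclopropyl group, a three-membered carbon ring attached through one of its ring carbons. As drawn, the nitro and cyclopropyl groups lie on opposite sides of the double bond.

The product `CC(=O)[C:1]1=[N:7][O:8][C@@H:4]([N+](=O)[O-])[C@@H:2]1C1CC1` is an isoxazoline, a ring of five atoms that runs from C1 through N7, O8, C4 and C2 and back to C1. The acetyl group remains on C1, the ring carbon bound to N7. The nitro group remains on C4, the ring carbon bound to O8. The cyclopropyl group remains on C2, the ring carbon between C1 and C4. Both C2 and C4 keep their hydrogens and are drawn as stereocentres, and N7 and O8 are drawn neutral in the ring.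

A card of this reaction's class is counted over 37 reactions that we have computed ourselves, each with a path that joins its two ends; each is, as drawn, a 1,3-dipolar cycloaddition of a nitrile oxide to an alkene; all of them pair a nitrile oxide with an (E)-1,2-disubstituted alkene, and have 13 to 16 non-hydrogen atoms in all. A barrier counts from the separated molecules; all energies are electronic, at ωB97M-V/def2-TZVP//B3LYP-D3(BJ)/def2-SVP in the gas phase. From 8.7 kcal/mol to 14.1 kcal/mol run the middle eight tenths of the card's barriers; the median of all is 11.5 kcal/mol. Tried on its own members, each left out in turn, the median of the others misses the calculated barrier by 1.8 kcal/mol on the mean; 65% of these estimates lie within two kcal/mol. For this reaction the estimate, the median of the other members, is 11.5 kcal/mol. Its calculated barrier is 11.4 kcal/mol. Against the card's middle eight tenths this barrier lies inside the span. The estimate came out 0.1 kcal/mol too high, a miss smaller than the card's mean error of 1.8 kcal/mol. At the saddle point, for C1-C2 eight of ten of the card's reactions have 2.10 Å to 2.23 Å, the card estimates 2.19 Å, and the calculation gives 2.09 Å; for O8-C4 eight of ten of the card's reactions have 2.22 Å to 2.42 Å, the card estimates 2.31 Å, and the calculation gives 2.40 Å. The saddle point is early, judged by how far the bond changes have come.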